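Notes on this one, for later. Reactant end of the path, every bond still as drawn on the left of the arrow: `C[N+:4](=[CH2:9])[N-:8]C(=O)C(F)(F)F.C[C:7]#[C:5]Br>>C[N:4]1[CH2:9][C:7](C)=[C:5](Br)[N:8]1C(=O)C(F)(F)F`. As drawn, from left to right, this step is a 1,3-dipolar cycloaddition of an azomethine imine to an alkyne.

Reading the left side atom by atom. N4 carries a methyl group, has a double bond to the methylene carbon C9 and a single bond to N8. N4 bears the formal plus charge, N8 the formal minus charge. N8 also carries the trifluoroacetyl group. The second partner is a short alkyne: C7 bears a methyl group, C5 bears bromine, and C7-C5 is the triple bond between them.

Now the right side. The product is a five-membered ring holding both nitrogens and three carbons. The formal charges are gone from the drawing.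

Going through the labels, C9-C7 forms and N8-C5 forms. C9-N4 drops to a single bond. C7-C5 is triple on the left and double on the right. The methyl group on N4, the bromine on C5 and the trifluoroacetyl group on N8 stay where they are.

Two conventions for everything that comes next. Here the level is B3LYP-D3(BJ)/def2-SVP in the gas phase, energies are told in electronic energy and a barrier is measured from the complex of the two partners, save where something else is named. By bond order is meant the Wiberg bond order in the IAO basis.

The atoms to watch on the climb are C9 and C7, then N8 and C5. 24% into the stretch of the path in which the bonds change, the electronic energy at B3LYP-D3(BJ)/def2-SVP in the gas phase stands at 18.6 kcal/mol above the complex of the two partners; C9-C7 is 2.18 Å long (bond order 0.30), N8-C5 is 2.57 Å long (0.14).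

Where does the transition state lie? The transition state is reached at 27% of the stretch of the path in which the bonds change. How high does the energy stand there? The climb comes out as an 18.8 kcal/mol barrier in electronic energy above the complex of the two partners at B3LYP-D3(BJ)/def2-SVP in the gas phase. Next to it stands a 21.3 kcal/mol barrier in electronic energy above the complex of the two partners at ωB97M-V/def2-TZVP//B3LYP-D3(BJ)/def2-SVP in the gas phase.

Which of the two new bonds has come further at the transition state? C9-C7 is further along than N8-C5 at the transition state. And do C9-C7 and N8-C5 change together, or one after the other? Along the path C9-C7 changes before N8-C5. C9-C7 reaches half of its change at 34% of the stretch of the path in which the bonds change, and N8-C5 reaches half of its change at 61% of that stretch. The path has a single stage.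

Back to N8-C5 and C9-C7, on the other side of the saddle point. 75% into the stretch of the path in which the bonds change, the electronic energy at B3LYP-D3(BJ)/def2-SVP in the gas phase stands at 13.6 kcal/mol below the complex of the two partners; C9-C7 is 1.55 Å long (bond order 0.94), N8-C5 is 1.84 Å long (0.70). From the point at 75% of that stretch the energy has 32.9 kcal/mol yet to fall to the minimum at the product end of the path. The step has a reaction energy of -46.5 kcal/mol in electronic energy between the minima at the two ends of the path at B3LYP-D3(BJ)/def2-SVP in the gas phase.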